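I start with what is drawn. One partner is `[H]/[N:1]=[CH:7]/C`. N1 carries one hydrogen and is doubly bonded to C7, and C7 carries a hydrogen and a methyl group. The other partner is `C[CH:8]1O[CH:5]1[OH:6]`. It holds a ring of three atoms: C8, an oxygen and C5. C8 carries a methyl group. C5 carries the hydroxyl group, O6 with H6 on it.

Now the product, `C[CH:7]([NH2:1])[CH:8](C)O[CH:5]=[O:6]`. I compare atom by atom. C7 is joined to C8, so C8-C7 forms. N1 holds the former H6, so H6-N1 forms. C5 and C8 are no longer joined, so C5-C8 breaks and the small ring opens. H6 has left O6, so O6-H6 breaks. C5-O6 rises to a double bond. C7-N1 drops to a single bond. The ring oxygen stays bonded to both C8 and C5, and it ends as the link of a formate ester.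

I walk round the reacting atoms: N1, C7, C8, C5, O6, H6, and back to N1. At the saddle point these atoms form a ring of six.

Next I need an energy, and with it a convention. For everything below, the level is B3LYP-D3(BJ)/def2-SVP in the gas phase and the energies are given in electronic energy, unless something else is named; a barrier is counted from the separated molecules. The saddle point and the minima on both sides were optimised there, and each other level is a single point on those structures.

How does the barrier differ once the level is changed? I take the shifts one at a time. Same name without the dispersion term comes up at once: in electronic energy in the gas phase, the change from B3LYP-D3(BJ)/def2-SVP to B3LYP/def2-SVP//B3LYP-D3(BJ)/def2-SVP raises the barrier, counted from the separated molecules, by 6.6 kcal/mol. I commit to that and move on. For the next level, in electronic energy in the gas phase, the change from B3LYP-D3(BJ)/def2-SVP to M06-2X/def2-TZVP//B3LYP-D3(BJ)/def2-SVP raises the barrier, counted from the separated molecules, by 10.3 kcal/mol. For the remaining one, in electronic energy in the gas phase, the change from B3LYP-D3(BJ)/def2-SVP to ωB97M-V/def2-TZVP//B3LYP-D3(BJ)/def2-SVP raises the barrier, counted from the separated molecules, by 10.2 kcal/mol.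

How high is the barrier itself at each level? Keeping the order of levels as above, the barrier in electronic energy above the separated molecules in the gas phase, always with the saddle point and the minima on both sides as optimised at B3LYP-D3(BJ)/def2-SVP, comes to 23.2 kcal/mol at B3LYP-D3(BJ)/def2-SVP, 29.8 kcal/mol at B3LYP/def2-SVP, 33.5 kcal/mol at M06-2X/def2-TZVP and 33.4 kcal/mol at ωB97M-V/def2-TZVP.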